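What could the forecaster see? It saw the drawn structures and the bonds that change, and it saw no number from any calculation. The reaction as drawn is `CCC[C@@H]([C@H]1COC(c2ccccc2)(c2ccccc2)O1)[N@@H+:3](C)[C@:6](C)(SCC)[O-:11].c1cc[nH:9][c:2](=[O:5])c1>>c1ccccc1C1(c2ccccc2)O[C@H](CO1)[C@H](CCC)[N:3](C)[C@:6](SCC)([OH:11])C.c1cc[c:2]([OH:5])[n:9]c1`. What happens here is a proton relay through 2-pyridone which converts a zwitterionic tetrahedral adduct into the neutral one. On the left, N3 carries a positive charge and bears H3, and O11 carries a negative charge on C6. C6 also bears N3, a methyl group and an ethylthio group. The pyridone has H9 on its ring nitrogen N9, and O5 sits on C2. On the right, O11 bears the former H9 and O5 bears the former H3. Two bonds form, O11-H9 and H3-O5, and two break, N3-H3 and N9-H9. How high the barrier lies and how long these bonds are at the transition state stands in no drawing.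

The forecaster reasoned that the substrate would be very high in energy in the gas phase. The forecaster argued that a strongly basic alkoxide would stand next to an acidic ammonium group with both charges left bare. The forecaster concluded that the step should be strongly downhill and that the saddle point should come early and lie low. Zero-point loss in the stretches of the moving hydrogens should bring the free-energy barrier down further. The forecaster judged that the two proton transfers would not run in step. The alkoxide was thought to be a much stronger base than the carbonyl oxygen of the pyridone, so H9 should run ahead. The forecaster pictured H9 almost fully on O11 at the transition state. Transfer of H9 should make O5 basic enough to pull H3 from N3. H3 should then be the atom in motion at the transition state, and its partly formed bond to O5 should be clearly longer than a finished hydroxyl bond.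

Before any energy can be weighed, its terms have to be fixed: the zero is the minimum at the start of the path, in gas-phase free energy (1 atm, 298 K, low modes treated after Grimme); in that minimum the molecules form one complex. OrbMol v2 (a neural network potential) supplied the energies and structures.

What separates the two sides of the step? The calculation sets a reaction energy of -4.6 kcal/mol between the minima at either end, with the products still together as one complex. And how high is the barrier? The answer is a barrier of 1.1 kcal/mol. The blind forecast of 2.5 kcal/mol for the barrier lies 1.4 kcal/mol over the calculated value. One arrangement and conformer of the partners was followed, and a lower one is not ruled out.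

Now the geometry, one hydrogen at a time. Where does H9 stand between its two partners? Its bond to the ring nitrogen appears as N9-H9 measuring 1.05 Å at the start of the path and N9-H9 measuring 1.35 Å at the transition state. On the oxygen side, the product holds O11-H9 measuring 0.99 Å at the path's end. The saddle point has O11-H9 measuring 1.15 Å at the saddle. The guess of 1.07 Å for O11-H9 is 0.08 Å shorter than the calculated value.

A length is one measure of a bond, and a bond order is another. The Wiberg bond orders were taken from GFN2-xTB. Around H9, the saddle point shows an O11-H9 bond order of 0.51 at the saddle and an N9-H9 bond order of 0.36.

What of the heavy atoms between the two moving hydrogens? Around C6, the saddle point shows a C6-O11 bond order of 1.16 and an N3-C6 bond order of 0.82. The pyridone ring contributes an O5-C2 bond order of 1.40.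

That leaves H3, and the question of which atom holds it at the transition state. The reactant has N3-H3 at 1.04 Å at the path's reactant end. N9-H9 at the saddle, 1.35 Å, is longer than N3-H3, 1.09 Å. The two bonds of H3 at the saddle point carry an N3-H3 bond order of 0.71 at the saddle and an H3-O5 bond order of 0.16. On the oxygen side, the product has H3-O5 at 0.99 Å at the product end of the path. The saddle point shows an H3-O5 separation of 1.53 Å in the transition state. The forecast of 1.38 Å for H3-O5 is 0.15 Å shorter than the calculated value. The guess that H3 would be the atom in motion did not hold: at the saddle point H3 is still largely on N3, while H9 is in mid-transfer. The potential approximates ωB97M-V in def2-TZVPD. To agree with DFT on steps of this kind, the energy of the saddle point was lowered by three tenths of a kcal/mol.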